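In the diene `[CH2:2]=[CH:7]/[CH:8]=[CH:5]/C1CC1` a cyclopropyl ring sits on the terminal carbon C5, while the other terminus, C2, is an unsubstituted methylene end. In the partner `[CH2:4]=[CH:1][N+](=O)[O-]` the nitro group sits on C1, and C4 is a methylene end. As drawn, C2-C1 forms and C5-C4 forms, C7-C8 rises to a double bond, and C2-C7, C8-C5 and C1-C4 each drop to a single bond. The reacting atoms make a ring of six at the endo transition state, and the product is `O=[N+]([O-])[C@H]1CC=C[C@@H](C2CC2)C1`.

The forecaster reasoned that the nitro group would draw electron density from the diene. It reasoned that the cyclopropyl group should act as a mild donor, so the two groups were expected to bring the barrier below that of a plain butadiene with an activated alkene. For the reaction energy the forecaster argued that the trade of double bonds for single bonds should release much energy, and it assumed that the new ring would carry no special penalty.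

As a convention, energies are given in electronic energy at ωB97M-V/def2-TZVP//B3LYP-D3(BJ)/def2-SVP in the gas phase, unless something else is named, and a barrier is counted from the separated molecules. The saddle point then stands as a 15.1 kcal/mol barrier in electronic energy above the separated molecules at ωB97M-V/def2-TZVP//B3LYP-D3(BJ)/def2-SVP in the gas phase. On this height, the blind forecast of 15.0 kcal/mol for the barrier in electronic energy above the separated molecules at ωB97M-V/def2-TZVP//B3LYP-D3(BJ)/def2-SVP in the gas phase lies 0.1 kcal/mol under the calculated value and counts as a hit. The overall change is a -49.3 kcal/mol reaction energy in electronic energy between the separate, relaxed molecules of the two sides at ωB97M-V/def2-TZVP//B3LYP-D3(BJ)/def2-SVP in the gas phase. The blind forecast of -41.0 kcal/mol for the reaction energy in electronic energy between the separate, relaxed molecules of the two sides at ωB97M-V/def2-TZVP//B3LYP-D3(BJ)/def2-SVP in the gas phase lies 8.3 kcal/mol over the calculated value.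

The same saddle point carries other numbers once the kind of energy changes. Zero-point energy is the vibrational energy that a molecule keeps even in its lowest vibrational state. With it included, the calculation yields a 17.2 kcal/mol barrier in electronic energy with zero-point energy above the separated molecules at ωB97M-V/def2-TZVP//B3LYP-D3(BJ)/def2-SVP in the gas phase. The thermal step beyond that leads to a 16.2 kcal/mol barrier in enthalpy above the separated molecules at ωB97M-V/def2-TZVP//B3LYP-D3(BJ)/def2-SVP in the gas phase. The next kind is a 30.8 kcal/mol barrier in free energy (harmonic, 1 atm) above the separated molecules at ωB97M-V/def2-TZVP//B3LYP-D3(BJ)/def2-SVP in the gas phase. A different handling of the soft vibrations produces a 31.2 kcal/mol barrier in free energy (low modes after Grimme, 1 atm) above the separated molecules at ωB97M-V/def2-TZVP//B3LYP-D3(BJ)/def2-SVP in the gas phase, and the change of standard state produces a 29.3 kcal/mol barrier in free energy (low modes after Grimme, 1 M) above the separated molecules at ωB97M-V/def2-TZVP//B3LYP-D3(BJ)/def2-SVP in the gas phase.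

The starting point of the count remains. Diene and nitroalkene form a complex ahead of the saddle point, and from there the climb is a 17.0 kcal/mol barrier in electronic energy above the complex of the two partners at ωB97M-V/def2-TZVP//B3LYP-D3(BJ)/def2-SVP in the gas phase. With the soft-mode treatment it is a 20.3 kcal/mol barrier in free energy (low modes after Grimme, 1 atm) above the complex of the two partners at ωB97M-V/def2-TZVP//B3LYP-D3(BJ)/def2-SVP in the gas phase. At the level of the geometries, counted from the complex of the two partners the barrier in electronic energy at B3LYP-D3(BJ)/def2-SVP in the gas phase is 3.7 kcal/mol higher than counted from the separated molecules. The depth of the complex is no sharp number here: in a double-zeta basis close partners borrow each other's basis functions, and that lowers both the complex and the transition state by a few kcal/mol against the separated molecules.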